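`C[N+:8](=[CH2:1])[CH2-:6].N#CC[CH:7]=[CH2:4]>>C[N:8]1[CH2:1][CH2:4][C@@H:7](CC#N)[CH2:6]1`

`C=C/[CH:1]=[N+:8](\C)[CH2-:6].N#CC[CH:7]=[CH2:4]>>C=C[C@@H:1]1[N:8](C)[CH2:6][C@H:7](CC#N)[CH2:4]1`

The pair shown is made of two reactions of a single class: each time, from left to right as drawn, a 1,3-dipolar cycloaddition of an azomethine ylide to an alkene.

One change separates the two drawings: the vinyl member carries a vinyl group on C1 where the hydrogen member carries a hydrogen. Each left-hand side holds two molecules. One is the ylide, a three-atom chain of C1, N8 and C6, with C1 double-bonded to N8, a formal plus charge on N8 and a formal minus charge on C6. The other is the alkene, identical in both reactions, with C4 double-bonded to C7 and the cyanomethyl group on C7. Each right-hand side holds one neutral molecule, a five-membered ring running N8, C1, C4, C7, C6. Two bonds form in both members: C1-C4 and C6-C7. C1-N8 drops to a single bond, and C4-C7 drops to a single bond. The formal charges on N8 and C6 are gone on the right. Now the varied group. On the left, the vinyl group stands directly on C1, an atom whose bonds change: C1 is the ylide carbon double-bonded to N8. On the right, the vinyl group stands on that same atom, now a ring carbon bonded to N8 and C4. C7 is a drawn stereocentre in both products, and in the vinyl member C1 is one as well.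

A difference of 1.0 kcal/mol or less is too close to call; above that, the lower reaction energy is the more negative or less positive one; right-hand side less left-hand side, taken between the separate, relaxed molecules of the two sides: that is either member's reaction energy; gas phase and electronic energy are common to the four reaction energies; the same structures, those optimised at B3LYP-D3(BJ)/def2-SVP, are used at both levels.

The reaction energies at B3LYP-D3(BJ)/def2-SVP are -71.7 kcal/mol (the hydrogen member) and -63.1 kcal/mol (the vinyl member): a difference of 8.6 kcal/mol, and the hydrogen member lies lower.

At ωB97M-V/def2-TZVP the reaction energy of the hydrogen member is -75.8 kcal/mol and that of the vinyl member -71.9 kcal/mol; the two differ by 3.9 kcal/mol, with the hydrogen member the lower.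

The difference, the vinyl member's reaction energy less the hydrogen member's, is itself a reaction energy: that of a formal exchange, the vinyl member's reaction run forwards and the hydrogen member's run backwards.

Between B3LYP-D3(BJ)/def2-SVP and ωB97M-V/def2-TZVP the shifts in reaction energy are -4.1 kcal/mol for the hydrogen member, -8.8 kcal/mol for the vinyl member; that takes the difference from +8.6 kcal/mol to +3.9 kcal/mol: a change of 4.7 kcal/mol.

From 487 reactions of this class 603 pairs were formed and counted: one reaction energy shifts by 6.5 kcal/mol and a pair's difference by 0.8 kcal/mol (median sizes); in eight pairs out of ten the difference changes by 1.4 kcal/mol at most; a lower member is named at B3LYP-D3(BJ)/def2-SVP in 488 pairs; at ωB97M-V/def2-TZVP that member stays lower in 442, gives way in 2, and the call is too close in 44; this pair was itself counted for the class.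

If a further pair from the class is to be judged, take the difference as it stands at B3LYP-D3(BJ)/def2-SVP and use that value at ωB97M-V/def2-TZVP: eight pairs out of ten stay within 1.4 kcal/mol; of the 488 ranked pairs the ranking survives in 442; a difference changes by 0.8 kcal/mol in the median, a reaction energy on its own shifts by 6.5 kcal/mol: at least twice as much; the accuracy of either level is not what these counts test.

This pair: a change of 4.7 kcal/mol in the difference, outside the 1.4 kcal/mol that covers eight pairs in ten; the hydrogen member stays the lower member, at B3LYP-D3(BJ)/def2-SVP and at ωB97M-V/def2-TZVP.

How often such an estimate holds was counted on some computed cases of the class; for further cases it may hold less often.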